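In `C[c:4]1[n:3][n:1](-c2cccc(C3OCCO3)c2)[c:9](=O)[o:2]1>>C[C:4]#[N+:3][N-:1]c1cccc(C2OCCO2)c1.O=[C:9]=[O:2]` two bonds have to break, C4-O2 and N1-C9, and no bond forms between atoms that stood apart. As drawn, from left to right, this step is a loss of carbon dioxide from a 1,3,4-oxadiazol-2(3H)-one to a nitrile imine. The reactant is built on a five-membered ring of two nitrogens, two carbons and one oxygen. Its atoms are linked in the sequence C4, N3, N1, C9, O2, and O2 closes back onto C4, with a double bond drawn between C4 and N3. C4 carries a methyl group, N1 carries a benzene ring, and C9 carries an exocyclic carbonyl oxygen. N3 and O2 have no substituent. The benzene ring has one further substituent, meta to the nitrogen: a saturated five-membered ring of three carbons and two oxygens, attached through the carbon that lies between its two oxygens. Once the two bonds are broken, the ring atoms are divided between two molecules: C4, N3 and N1 in one, C9 and O2 in the other. The second of these is carbon dioxide, in which C9 is bonded to O2 and to the former carbonyl oxygen, and C9-O2 rises to a double bond. The first is the nitrile imine, an open chain in which C4-N3 is drawn as a triple bond. In that chain N3 bears a formal positive charge and N1 a formal negative charge, and N1 has N3 and the benzene ring as its two neighbours. By reaction energy is meant the difference between the separate, relaxed molecules of the two sides; the geometries come from B3LYP-D3(BJ)/def2-SVP and stay the same at both levels; all energies are electronic energies in the gas phase. From B3LYP-D3(BJ)/def2-SVP to B3LYP-D3(BJ)/def2-TZVP this step's reaction energy goes from 44.4 kcal/mol to 37.4 kcal/mol, a shift of -7.0 kcal/mol. Over 111 counted steps of this class, shifts run from -7.9 kcal/mol to -6.9 kcal/mol in eight cases of ten, with a median of -7.5 kcal/mol; among those counted, this step lies inside that span. As to a further step of the class, take 7.5 kcal/mol off its reaction energy at B3LYP-D3(BJ)/def2-SVP to estimate the one at B3LYP-D3(BJ)/def2-TZVP, with a margin of 0.6 kcal/mol, that span's farthest reach from its median; such a margin covers the move from one level to the other and says nothing of the error left at the second. This step by the rule: 44.4 kcal/mol less 7.5 kcal/mol comes to 36.9 kcal/mol; the calculation at B3LYP-D3(BJ)/def2-TZVP has 37.4 kcal/mol, 0.5 kcal/mol away, inside the margin.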